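I start with the drawing: `C=[C:2]1[O:8][C:6](=O)[C@@:9]1(C)c1ccccn1>>C=[C:2]=[C:9](C)c1ccccn1.O=[C:6]=[O:8]`. The reactant holds a four-membered ring. Its members are C2, O8, C6 and C9. C2 carries the exocyclic methylene group and is bonded to the ring oxygen O8. C6 is the carbonyl carbon, and it is bonded to O8 as well. C9 is a stereocentre. It carries a methyl group and a pyridine ring, attached through the carbon next to the ring nitrogen. On the right I see an allene and carbon dioxide.

As drawn, from left to right, this step is a loss of carbon dioxide from a 4-alkylidene beta-lactone to an allene.

I read off the bonds. Two bonds break: C9-C6 and O8-C2. C9-C2 rises to a double bond. C6-O8 rises to a double bond. Now I list what is open. How high is the saddle point between these two ends? Does that height stay put when I change the kind of energy? What happens to it when I keep the geometries and change the level? What do the solvent models do to it? And where does the step end?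

I need a convention before any number. Energies are given in electronic energy at ωB97M-V/def2-TZVP//B3LYP-D3(BJ)/def2-SVP in the gas phase, unless something else is named, and a barrier is counted from the reactant at its lowest located minimum.

I start from a barrier in electronic energy above the reactant at its lowest located minimum at ωB97M-V/def2-TZVP//B3LYP-D3(BJ)/def2-SVP in the gas phase that comes to 51.4 kcal/mol. That is the bare electronic energy, so I go on from there, one kind at a time. Zero-point energy is the vibrational energy that a molecule keeps even at absolute zero. With it in place, I arrive at a barrier in electronic energy with zero-point energy above the reactant at its lowest located minimum at ωB97M-V/def2-TZVP//B3LYP-D3(BJ)/def2-SVP in the gas phase that comes to 48.3 kcal/mol. Enthalpy is the next kind, and there I write down a barrier in enthalpy above the reactant at its lowest located minimum at ωB97M-V/def2-TZVP//B3LYP-D3(BJ)/def2-SVP in the gas phase that comes to 48.7 kcal/mol. Free energy comes after it, and I note a barrier in free energy (harmonic, 1 atm) above the reactant at its lowest located minimum at ωB97M-V/def2-TZVP//B3LYP-D3(BJ)/def2-SVP in the gas phase that comes to 47.4 kcal/mol. Treating the low modes after Grimme, I get a barrier in free energy (low modes after Grimme, 1 atm) above the reactant at its lowest located minimum at ωB97M-V/def2-TZVP//B3LYP-D3(BJ)/def2-SVP in the gas phase that comes to 47.8 kcal/mol. Now I change the standard state on the harmonic free energy, and I write a barrier in free energy (harmonic, 1 M) above the reactant at its lowest located minimum at ωB97M-V/def2-TZVP//B3LYP-D3(BJ)/def2-SVP in the gas phase that comes to 47.4 kcal/mol. With the Grimme treatment and that standard state, I have a barrier in free energy (low modes after Grimme, 1 M) above the reactant at its lowest located minimum at ωB97M-V/def2-TZVP//B3LYP-D3(BJ)/def2-SVP in the gas phase that comes to 47.8 kcal/mol.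

Next I hold the geometries and swap the method. With the saddle point and the minima on both sides kept as optimised at B3LYP-D3(BJ)/def2-SVP, the barrier in electronic energy above the reactant at its lowest located minimum in the gas phase comes to 47.6 kcal/mol at B3LYP-D3(BJ)/def2-SVP, 46.9 kcal/mol at B3LYP-D3(BJ)/6-31G(d), 51.7 kcal/mol at M06-2X/6-311+G(d,p), 54.7 kcal/mol at ωB97X-D/def2-SVP and 51.4 kcal/mol at ωB97M-V/def2-TZVP. I set each one against the level of the geometry, one by one. To begin, in electronic energy in the gas phase, the change from B3LYP-D3(BJ)/def2-SVP to B3LYP-D3(BJ)/6-31G(d)//B3LYP-D3(BJ)/def2-SVP moves the barrier, counted from the reactant at its lowest located minimum, by 0.7 kcal/mol, which counts as about the same. Next, in electronic energy in the gas phase, the change from B3LYP-D3(BJ)/def2-SVP to M06-2X/6-311+G(d,p)//B3LYP-D3(BJ)/def2-SVP raises the barrier, counted from the reactant at its lowest located minimum, by 4.1 kcal/mol. Then, in electronic energy in the gas phase, the change from B3LYP-D3(BJ)/def2-SVP to ωB97X-D/def2-SVP//B3LYP-D3(BJ)/def2-SVP raises the barrier, counted from the reactant at its lowest located minimum, by 7.1 kcal/mol.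

Last I turn to the solvent models, one at a time. To begin, going from the gas phase to a conductor-like polarizable continuum model of acetonitrile at B3LYP-D3(BJ)/def2-SVP, in electronic energy, lowers the barrier, counted from the reactant at its lowest located minimum, by 3.5 kcal/mol. Next, going from the gas phase to the SMD (solvation model based on density) continuum model of acetonitrile at B3LYP-D3(BJ)/def2-SVP, in electronic energy, lowers the barrier, counted from the reactant at its lowest located minimum, by 3.2 kcal/mol. Then, going from the gas phase to a conductor-like polarizable continuum model of toluene at B3LYP-D3(BJ)/def2-SVP, in electronic energy, lowers the barrier, counted from the reactant at its lowest located minimum, by 1.8 kcal/mol. Finally, going from the gas phase to the SMD (solvation model based on density) continuum model of toluene at B3LYP-D3(BJ)/def2-SVP, in electronic energy, lowers the barrier, counted from the reactant at its lowest located minimum, by 1.3 kcal/mol.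

One question remains: where does the step lead? The step has a -7.6 kcal/mol reaction energy in electronic energy between the minima at the two ends of the path at B3LYP-D3(BJ)/def2-SVP in the gas phase. The path shows a -4.5 kcal/mol reaction energy in electronic energy between the minima at the two ends of the path at ωB97M-V/def2-TZVP//B3LYP-D3(BJ)/def2-SVP in the gas phase.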